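Notes for later, so I can find this step again without redoing the reading. The small partner `[CH3:1][OH:7]` has a single carbon, C1, which carries O7, and O7 carries H7; H1 is one of the hydrogens on C1. The other partner `C[C:3](=[O:9])C(N)O` has its carbonyl at C3, with a double bond to O9. C3 also carries a methyl group and a carbon that bears an amino group and a hydroxyl group. The products as drawn are `C=O` and `CC(O)C(N)O`.

Reading across the arrow, H1 moves from C1 to C3 and H7 moves from O7 to O9. So C3-H1 forms, O9-H7 forms, C1-H1 breaks and O7-H7 breaks. C1-O7 rises to a double bond, and C3-O9 drops to a single bond. At the saddle point the reacting atoms form a ring of six atoms: C1, H1, C3, O9, H7 and O7.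

That saddle point was found at B3LYP-D3(BJ)/def2-SVP, and the minima on both sides were optimised at that level too. Every other level in these notes is a single point on those geometries. What barrier does each level give? What reaction energy? And how far does each barrier sit from the one at the geometry's own level?

Convention for these notes: unless something else is named, an energy here is an electronic energy at B3LYP-D3(BJ)/def2-SVP in the gas phase, and a barrier is counted from the separated molecules. The geometry's own level gives a barrier of 29.8 kcal/mol in electronic energy above the separated molecules at B3LYP-D3(BJ)/def2-SVP in the gas phase. Next in line comes a barrier of 34.3 kcal/mol in electronic energy above the separated molecules at B3LYP/def2-SVP//B3LYP-D3(BJ)/def2-SVP in the gas phase. The two remaining levels each carry another functional and share one basis set. One of them yields a barrier of 36.3 kcal/mol in electronic energy above the separated molecules at M06-2X/def2-TZVP//B3LYP-D3(BJ)/def2-SVP in the gas phase. The other yields a barrier of 38.0 kcal/mol in electronic energy above the separated molecules at ωB97M-V/def2-TZVP//B3LYP-D3(BJ)/def2-SVP in the gas phase.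

Now the products against the reactants, in the same order of levels. The geometry's own level gives a reaction energy of 6.8 kcal/mol in electronic energy between the separate, relaxed molecules of the two sides at B3LYP-D3(BJ)/def2-SVP in the gas phase. Next comes a reaction energy of 7.8 kcal/mol in electronic energy between the separate, relaxed molecules of the two sides at B3LYP/def2-SVP//B3LYP-D3(BJ)/def2-SVP in the gas phase. Then the calculation has a reaction energy of 6.5 kcal/mol in electronic energy between the separate, relaxed molecules of the two sides at M06-2X/def2-TZVP//B3LYP-D3(BJ)/def2-SVP in the gas phase. The remaining level has a reaction energy of 6.8 kcal/mol in electronic energy between the separate, relaxed molecules of the two sides at ωB97M-V/def2-TZVP//B3LYP-D3(BJ)/def2-SVP in the gas phase.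

Back to the barrier, and to the distances between levels. The pair that differs by the dispersion term comes up for a start: at B3LYP-D3(BJ)/def2-SVP, in electronic energy, the D3(BJ) dispersion term lowers the barrier, counted from the separated molecules, by 4.5 kcal/mol. What about the two levels that share the other basis set? Taking them in the order used above, going from B3LYP-D3(BJ)/def2-SVP to M06-2X/def2-TZVP//B3LYP-D3(BJ)/def2-SVP, in electronic energy in the gas phase, raises the barrier, counted from the separated molecules, by 6.5 kcal/mol. For the remaining one, going from B3LYP-D3(BJ)/def2-SVP to ωB97M-V/def2-TZVP//B3LYP-D3(BJ)/def2-SVP, in electronic energy in the gas phase, raises the barrier, counted from the separated molecules, by 8.2 kcal/mol.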